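Trust nothing yet but the drawing: `Clc1ccc([N:9]=[N+:4]=[N-:2])cc1.C[C:1]#[C:3]C=O>>C[c:1]1[n:2][n:4][n:9](-c2ccc(Cl)cc2)[c:3]1C=O`. N9 carries a phenyl ring that bears a chlorine atom, N4 stands in the middle of the nitrogen chain with a formal positive charge, and N2 closes that chain with a formal negative charge and no other group attached. C1 carries a methyl group. C3 carries an aldehyde group, and C1 and C3 are joined by a triple bond. The drawing also says which contacts are needed: N9-C3 forms and N2-C1 forms. Each new bond joins a nitrogen to a carbon of the former triple bond. On the right, C1 still holds the methyl group and stands bonded to N2, while C3 still holds the aldehyde group and stands bonded to N9, which keeps its chlorinated phenyl ring. N4 remains linked to N2 and to N9, and it takes no new bond. The chlorine atom takes part in neither new bond. The product holds a five-membered ring with three neighbouring nitrogens.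

The step drawn here, read from left to right, is a 1,3-dipolar cycloaddition of an azide to an alkyne.

Every number needs its terms stated. For energies, unless the sentence names something else, read every energy as electronic energy at B3LYP-D3(BJ)/def2-SVP in the gas phase and every barrier as measured from the complex of the two partners. For bonds, the bond orders are of Wiberg's kind, in the IAO basis and the charges are IAO charges.

The atoms that must bond are the place to start checking. Look at N9 and C3, and at N2 and C1: how far apart do they stand? At 2% of the stretch of the path in which the bonds change, the electronic energy at B3LYP-D3(BJ)/def2-SVP in the gas phase is 12.3 kcal/mol above the complex of the two partners, with N9-C3 at 2.49 Å (bond order 0.07), N2-C1 at 2.50 Å (0.07).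

Where does the transition state lie? The transition state is reached at 30% of the stretch of the path in which the bonds change.

How high does the energy stand there? The calculation gives a barrier of 19.1 kcal/mol at B3LYP-D3(BJ)/def2-SVP in the gas phase, in electronic energy, above the complex of the two partners. Beside it stands a barrier of 23.3 kcal/mol at ωB97M-V/def2-TZVP//B3LYP-D3(BJ)/def2-SVP in the gas phase, in electronic energy, above the complex of the two partners.

Judged by the forming bonds N9-C3 and N2-C1, is that point early or late? At the transition state the two forming bonds stand, on average, at 22% of their change in bond order; under 40% counts as early and over 60% as late, so it is early; the per cent of the stretch measures something else, the place on the way. The path has a single stage.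

What do N9-C3 and N2-C1 amount to on the far side of the barrier, and where does the energy stand relative to the complex? At 74% of the stretch of the path in which the bonds change, the electronic energy at B3LYP-D3(BJ)/def2-SVP in the gas phase is 16.8 kcal/mol below the complex of the two partners, with N9-C3 at 1.83 Å (bond order 0.81), N2-C1 at 1.47 Å (1.12).

At 74% of that stretch the path is not yet at its end: the energy there lies 47.2 kcal/mol above the minimum at the product end of the path. The calculation finds a -64.0 kcal/mol reaction energy at B3LYP-D3(BJ)/def2-SVP in the gas phase, in electronic energy, between the minima at the two ends of the path.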